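`C[N:3]=[N+:8]=[N-:5].NC(=O)[CH:4]=[CH2:1]`

The ring to keep in mind: at the saddle point the reacting atoms N3, N8, N5, C4 and C1 form a ring of five atoms, and the reaction that builds it is `C[N:3]=[N+:8]=[N-:5].NC(=O)[CH:4]=[CH2:1]>>C[N:3]1[N:8]=[N:5][C@H:4](C(N)=O)[CH2:1]1`.

Left side, piece by piece. `C[N:3]=[N+:8]=[N-:5]` is a chain of three nitrogens with a methyl group on N3. N3 is double-bonded to N8, and N8 is double-bonded to N5. N8 carries the formal plus charge and N5 the formal minus charge. `[CH2:1]=[CH:4]C(N)=O` has one carbon-carbon double bond, C1-C4. C1 is a methylene end, and C4 is the carbon that bears the amide group.

Which nitrogen meets which carbon? Read the right side. In `C[N:3]1[CH2:1][C@@H:4](C(N)=O)[N:5]=[N:8]1`, N3 still has its methyl group and is also bonded to C1, while N5 is bonded to C4, the carbon with the amide group. So the two ends of the nitrogen chain land on the two ends of the double bond: the methylated nitrogen on the methylene end, the terminal nitrogen on the amide carbon. N8 stands between N3 and N5 on both sides of the arrow and takes on no new neighbour.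

Bond bookkeeping, for later. N3-C1 forms and N5-C4 forms in the same step, which makes two new bonds. N3-N8 drops to a single bond. C1-C4 drops to a single bond. N8-N5 is drawn double on both sides of the arrow, with the formal charges gone from N8 and N5 on the right.

The drawn product is a five-membered ring, running N3, N8, N5, C4, C1 and back to N3. C4 carries a hydrogen, the amide group and its two ring neighbours, and the drawing gives it a defined stereocentre. C1 is a ring methylene with two hydrogens. The amide group and the methyl group keep all their own bonds from left to right.

Energies are electronic, at B3LYP-D3(BJ)/def2-SVP; the barrier is counted from the complex of the two partners; each number in a solvent rests on single points at the gas-phase geometries and is set against the gas phase; 0.5 kcal/mol or less counts as about the same. The calculation finds a barrier of 17.3 kcal/mol in the gas phase. The conductor-like model lowers the barrier by 0.4 kcal/mol in acetonitrile and lowers it by 0.2 kcal/mol in toluene: both count as about the same as in the gas phase. SMD lowers the barrier by 0.9 kcal/mol in acetonitrile and lowers it by 1.0 kcal/mol in toluene. Between the conductor-like model and SMD the barrier differs most for toluene: by 0.8 kcal/mol, SMD's being the lower. Charges are IAO charges. The labelled atoms are N3, N8 and N5 of the nitrogen chain and C4 and C1 of the carbon-carbon double bond, and at them N3-C1 forms, N5-C4 forms, N3-N8 drops to a single bond and C1-C4 drops to a single bond. At the transition state the labelled atoms bear 0.27 e less charge, signs aside, than at the reactant end of the path. In every 100 of the 7,221 steps computed alike whose labelled atoms bear over 0.10 e less charge, signs aside, at the transition state, acetonitrile in the conductor-like model lowers the barrier in 31, raises it in 32 and leaves it about the same in 37: this step belongs to the 37 with about the same barrier; in SMD acetonitrile lowers this step's barrier.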